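`CCC[C@H:1]1[CH2:4][C:5](=O)[O:8]1>>CCC[CH:1]=[CH2:4].O=[C:5]=[O:8]`

`O=[C:5]1[CH2:4][C@H:1](c2ccc(C(F)(F)F)cc2)[O:8]1>>O=[C:5]=[O:8].FC(F)(F)c1ccc([CH:1]=[CH2:4])cc1`

One class holds both reactions shown: taken from left to right as drawn, either one is a loss of carbon dioxide from a beta-lactone ([2+2] cycloreversion to an alkene).

The single change between the two structures is the group on C1: a propyl group in the propyl member, a 4-(trifluoromethyl)phenyl group in the 4-(trifluoromethyl)phenyl member. The left-hand side of each reaction is one molecule, a beta-lactone with a four-membered ring. That ring runs from C1 to C4, on to C5, on to O8 and back to C1. C5 carries a carbonyl oxygen outside the ring, and C4 is a methylene carbon. The right-hand side of each reaction is two molecules: carbon dioxide, made up of C5, O8 and the carbonyl oxygen, and a terminal alkene, made up of C1, C4 and whatever C1 bears. Two bonds of the ring break in both members: C4-C5 and C1-O8. C4-C1 rises to a double bond, and O8-C5 rises to a double bond. The changed group is bonded directly to C1, on an atom whose bonds change: on the left-hand side C1 is a ring carbon, on the right-hand side an alkene carbon next to the methylene end C4. In the 4-(trifluoromethyl)phenyl member a benzene ring is the part bonded to C1, and the trifluoromethyl group stands further off, para to that bond.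

Right-hand side less left-hand side, taken between the separate, relaxed molecules of the two sides: that is either member's reaction energy; what is compared throughout is the electronic reaction energy in the gas phase; at neither level is a structure relaxed again: reactants and products stand as optimised at B3LYP-D3(BJ)/def2-SVP; a difference of 1.0 kcal/mol or less is too close to call; above that, the lower reaction energy is the more negative or less positive one.

At M06-2X/def2-TZVP the reaction energy of the propyl member is -7.3 kcal/mol and that of the 4-(trifluoromethyl)phenyl member -11.8 kcal/mol: the 4-(trifluoromethyl)phenyl member is lower in reaction energy by 4.5 kcal/mol.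

The propyl member's reaction energy at ωB97M-V/def2-TZVP amounts to -6.2 kcal/mol, the 4-(trifluoromethyl)phenyl member's to -10.1 kcal/mol: a difference of 3.9 kcal/mol, and the 4-(trifluoromethyl)phenyl member lies lower.

The difference, the 4-(trifluoromethyl)phenyl member's reaction energy less the propyl member's, is what a formal exchange would cost or give: the 4-(trifluoromethyl)phenyl member's reaction forwards together with the propyl member's backwards.

The shifts from M06-2X/def2-TZVP to ωB97M-V/def2-TZVP are +1.1 kcal/mol (the propyl member) and +1.7 kcal/mol (the 4-(trifluoromethyl)phenyl member); the difference reads -4.5 kcal/mol at M06-2X/def2-TZVP and -3.9 kcal/mol at ωB97M-V/def2-TZVP and so changes by 0.6 kcal/mol.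

In this class, where 196 pairs of 106 reactions are counted, 0.3 kcal/mol is the median size of a difference's change, 1.7 kcal/mol that of a reaction energy's shift; in eight pairs out of ten the change is 0.5 kcal/mol or less; ranking is possible at M06-2X/def2-TZVP for 140 pairs: at ωB97M-V/def2-TZVP the ranking comes out the same in 137, opposite in none, too close to call in 3; this pair was itself counted.

For one more pair from the class, carry the difference at M06-2X/def2-TZVP over unchanged; eight times out of ten the difference at ωB97M-V/def2-TZVP lies within 0.5 kcal/mol of that; of the 140 ranked pairs the ranking survives in 137; for a single reaction energy the median shift is 1.7 kcal/mol, two times the difference's 0.3 kcal/mol or more; the counts compare one setting with the other and give no verdict on either level.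

In this pair the difference changes by 0.6 kcal/mol, outside the rule's 0.5 kcal/mol; the ranking is the same both times: the 4-(trifluoromethyl)phenyl member lies lower at M06-2X/def2-TZVP and at ωB97M-V/def2-TZVP.

How often such an estimate holds was counted on some computed cases of the class; for further cases it may hold less often.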